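Question: for the loss of carbon monoxide from `NNC(=O)C=O`, what happens at the reacting atoms, and what does each level of theory give for the barrier at this one saddle point?

Answer. Written with labels, the reactant is `N[NH:7][C:2](=[O:1])[CH:5]=O`. C2 is a carbonyl carbon: it carries the oxygen O1 by a double bond, the nitrogen N7 on one side and the carbon C5 on the other. N7 bears one hydrogen and a terminal amino group. C5 is an aldehyde carbon with its own hydrogen and its own oxygen. The products are `[O+:1]#[C-:2]` and `N[NH:7][CH:5]=O`, so C2 and O1 leave as a pair, and the two atoms that flanked C2 end up joined to each other. Read bond by bond: N7-C5 forms, C2-C5 breaks, and N7-C2 breaks. The whole change is `N[NH:7][C:2](=[O:1])[CH:5]=O>>[O+:1]#[C-:2].N[NH:7][CH:5]=O`.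

At the saddle point the three atoms N7, C2 and C5 form a ring, and O1 stays outside that ring, attached to C2. The amino group on N7 and the aldehyde oxygen on C5 appear unchanged on both sides of the equation.

Two questions remain that the drawn structures leave open. How high is the barrier for pushing C2 out from between N7 and C5? And how does that number differ when other levels are applied as single points to the optimised saddle point and the minima on both sides of it?

A convention comes before any energy: barriers are counted from the minimum at the reactant end of the path; unless something else is named they are given in electronic energy, in the gas phase, at B3LYP-D3(BJ)/def2-SVP. For the extrusion itself, on the geometries optimised at B3LYP-D3(BJ)/def2-SVP, the saddle point's and those of the minima on both sides, the barrier in electronic energy above the minimum at the reactant end of the path in the gas phase comes to 68.2 kcal/mol at B3LYP-D3(BJ)/def2-SVP, 68.4 kcal/mol at B3LYP/def2-SVP, 67.5 kcal/mol at M06-2X/def2-TZVP and 67.8 kcal/mol at ωB97M-V/def2-TZVP.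

Now the shifts, level by level, starting with the one that keeps the basis set of the geometry. For this level, going from B3LYP-D3(BJ)/def2-SVP to B3LYP/def2-SVP//B3LYP-D3(BJ)/def2-SVP, in electronic energy in the gas phase, moves the barrier, counted from the minimum at the reactant end of the path, by 0.2 kcal/mol, which counts as about the same. Next comes the first of the two levels with the other basis set, where going from B3LYP-D3(BJ)/def2-SVP to M06-2X/def2-TZVP//B3LYP-D3(BJ)/def2-SVP, in electronic energy in the gas phase, moves the barrier, counted from the minimum at the reactant end of the path, by 0.8 kcal/mol, which counts as about the same. For the remaining level, going from B3LYP-D3(BJ)/def2-SVP to ωB97M-V/def2-TZVP//B3LYP-D3(BJ)/def2-SVP, in electronic energy in the gas phase, moves the barrier, counted from the minimum at the reactant end of the path, by 0.4 kcal/mol, which counts as about the same.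

What about the energy difference between the two ends of the path? The geometry's own level yields a reaction energy of 8.7 kcal/mol in electronic energy between the minima at the two ends of the path at B3LYP-D3(BJ)/def2-SVP in the gas phase. The single points on those geometries then give a reaction energy of 8.1 kcal/mol in electronic energy between the minima at the two ends of the path at B3LYP/def2-SVP//B3LYP-D3(BJ)/def2-SVP in the gas phase. The third value is a reaction energy of 3.4 kcal/mol in electronic energy between the minima at the two ends of the path at M06-2X/def2-TZVP//B3LYP-D3(BJ)/def2-SVP in the gas phase. The series closes with a reaction energy of 2.7 kcal/mol in electronic energy between the minima at the two ends of the path at ωB97M-V/def2-TZVP//B3LYP-D3(BJ)/def2-SVP in the gas phase.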